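Which bonds have to be made and which broken in `Br[C:2]#[N+:5][O-:7].O=C(c1ccco1)[CH:6]=[CH2:3]>>O=C(c1ccco1)[C@H:6]1[C:2](Br)=[N:5][O:7][CH2:3]1`?

As drawn, from left to right, this step is a 1,3-dipolar cycloaddition of a nitrile oxide to an alkene.

Which bonds are new on the product side? Two bonds form, C2-C6 and O7-C3, and the drawing shows no link between two atoms lost outright. The new bond C2-C6 joins the carbon carrying bromine to the alkene carbon carrying the carbonyl group. The new bond O7-C3 joins the oxide oxygen to the methylene end of the alkene.

What becomes of the multiple bonds? C6-C3 drops to a single bond. C2-N5, drawn as a triple bond on the left, stands as a double bond on the right.

What are the molecules on the left? The first, `[O-:7][N+:5]#[C:2]Br`, is a nitrile oxide with bromine on C2, drawn with a positive charge on N5 and a negative charge on O7. The second, `[CH2:3]=[CH:6]C(=O)c1ccco1`, is a vinyl ketone. Its alkene carbon C6 bears one hydrogen and the carbonyl group, whose carbon also carries a furan ring, and C3 bears two hydrogens.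

What stands on the right? One molecule, `O=C(c1ccco1)[C@@H:6]1[CH2:3][O:7][N:5]=[C:2]1Br`, an isoxazoline with a ring of five atoms in the order C2, N5, O7, C3, C6. It is drawn without formal charges. C6 is a stereocentre, drawn in one configuration.

Everything here is at B3LYP-D3(BJ)/def2-SVP in the gas phase, the geometries and harmonic frequencies too; throughout this class two molecules become one; a reaction energy here is the product side's energy less the reactant side's, taken between the separate, relaxed molecules of the two sides. The correction of this step is +3.8 kcal/mol: its reaction energy is -48.3 kcal/mol in electronic energy and -44.5 kcal/mol with zero-point energy. The correction is a change in zero-point energy, the energy that every vibration keeps even at absolute zero: where two molecules join, part of their translation and rotation turns into new vibrations, which add to the product side's zero-point energy. For the 22,029 computed steps of whatever class in which two molecules become one, the largest with 28 non-hydrogen atoms, the median of the corrections is +4.5 kcal/mol and four in five fall between +3.4 kcal/mol and +5.6 kcal/mol; where no class is known, add 4.5 kcal/mol to the electronic reaction energy and keep a margin of 1.1 kcal/mol. That margin comes from the classes counted, most of them cycloadditions, and holds less often outside them. In this class by itself 1,539 steps are counted: a median correction of +3.8 kcal/mol, with four in five from +3.0 kcal/mol to +4.6 kcal/mol; this step lies inside that range. On a further step of the class the estimate of the reaction energy with zero-point energy is its electronic reaction energy plus 3.8 kcal/mol, give or take 0.8 kcal/mol, as far as that range reaches from the median; neither margin says how accurate a reaction energy is at this level: each measures the spread of the correction. For this step the count of molecules alone leads to -43.8 kcal/mol, the calculation to -44.5 kcal/mol: a gap of 0.7 kcal/mol, inside the count's margin of 1.1 kcal/mol. With the class's median, -48.3 kcal/mol plus 3.8 kcal/mol, the estimate for this step, -44.5 kcal/mol, meets the computed value to the tenth; here the class's rule comes nearer.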